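Two bonds have to be made in `CC(=O)[C:8]#[N+:5][O-:6].COC[C:9]#[CH:4]>>COC[c:9]1[o:6][n:5][c:8](C(C)=O)[cH:4]1` and none has to be broken: C8-C4 forms, joining the two carbon ends, and O6-C9 forms, joining the oxygen of one molecule to the internal alkyne carbon of the other. One reactant is a nitrile oxide, in which C8 is triply bonded to N5, N5 carries a formal positive charge, and O6, singly bonded to N5, carries a formal negative charge. An acetyl group sits on C8, with its carbonyl carbon bonded directly to that atom. The other reactant is a terminal alkyne with a triple bond between C4 and C9. C4 bears a hydrogen atom, and C9 bears a methoxymethyl group, attached through its methylene carbon. The triple bonds C8-N5 and C4-C9 both become bonds of a new ring. The product is an isoxazole, with a new ring of five atoms. In this ring, O6 is bonded to both N5 and C9, C4 is bonded to both C8 and C9, and N5 and O6 carry no formal charge.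

For this reaction's class there is a card (a summary in numbers, counted over reactions of one class), made from 42 reactions that we computed ourselves; as drawn, each is a 1,3-dipolar cycloaddition of a nitrile oxide to an alkyne; without exception they pair a nitrile oxide with a terminal alkyne; where a reaction has more than one path, the card counts the one that bonds the substituted carbon of the alkyne to the oxygen end of the dipole. The setting: electronic energy, ωB97M-V/def2-TZVP//B3LYP-D3(BJ)/def2-SVP, the gas phase; a barrier is measured from the separated molecules. 11.2 kcal/mol is the card's median barrier, and 8.6 kcal/mol to 14.7 kcal/mol holds eight of ten of its barriers. Tried on its own members, each left out in turn, the median of the others misses the calculated barrier by 2.3 kcal/mol on the mean; 50% of these estimates lie within two kcal/mol. Without this reaction in the count the card's median, its estimate, is 11.3 kcal/mol. 8.9 kcal/mol is the barrier from this reaction's own calculation. Of the card's barriers eight in ten fill a range, and this one lies inside it. The estimate is 2.4 kcal/mol too high; this miss is about as large as the card's mean error, 2.3 kcal/mol. At the saddle point, C8-C4: between 2.10 Å and 2.21 Å in eight of ten of the card's reactions, 2.16 Å by the card's estimate, 2.16 Å in the calculation; O6-C9: between 2.39 Å and 3.02 Å in eight of ten of the card's reactions, 2.68 Å by the card's estimate, 2.63 Å in the calculation.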